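Question: reading forward from the structures of `C[C:1]#[N+:9][CH2-:3].CN(C)[CH:6]=[CH2:8]>>CN(C)[C@@H:6]1[C:1](C)=[N:9][CH2:3][CH2:8]1`, which bonds change in this step, and how high is its barrier?

Two bonds have to be made, C1-C6 and C3-C8, and no bond breaks as drawn. C6-C8 drops to a single bond.

The reactant on the left is a three-atom chain of C1, N9 and C3. C1 carries a methyl group and is triply bonded to N9, which bears a formal positive charge. N9 is singly bonded to C3, a methylene end with a formal negative charge. The other reactant is an alkene: C6 holds a dimethylamino group and one hydrogen and is doubly bonded to C8, a methylene end.

Each end of the chain takes one carbon of the alkene. C1 binds C6 and C3 binds C8, so the carbon with the dimethylamino group ends up next to the carbon with the methyl group. Each of C1, C3, C6 and C8 takes on one new carbon neighbour, and N9 takes on none. No hydrogen moves: C3 and C8 keep two each, and C6 keeps its one.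

The product is a five-membered ring holding one nitrogen and four carbons. Round the ring the atoms run C6, C1, N9, C3, C8, with C8 joined back to C6. In the product C1 still carries its methyl group and is doubly bonded to N9. C3 and N9 are joined by a single line on both sides of the arrow. The formal charges are gone from the drawn product, and C6 is now a stereocentre. This is an addition: every heavy atom of both reactants stands in the ring or on it, and nothing leaves.

No structure was relaxed in a solvent: each number there rests on single points at the gas-phase geometries and is set against the gas phase; energies are electronic, at B3LYP-D3(BJ)/def2-SVP, the barrier counted from the complex of the two partners; 0.5 kcal/mol or less counts as about the same. For this step the calculation finds a barrier of 14.9 kcal/mol in the gas phase. In acetonitrile the conductor-like model raises the barrier by 1.3 kcal/mol and SMD raises it by 1.5 kcal/mol. In toluene the conductor-like model raises the barrier by 0.7 kcal/mol and SMD raises it by 0.8 kcal/mol. In the conductor-like model the barrier comes out 0.6 kcal/mol higher in acetonitrile than in toluene. Charges are IAO charges. The labelled atoms are C1, N9 and C3 of the three-atom chain and C6 and C8 of the alkene; at them C1-C6 and C3-C8 form and C6-C8 drops to a single bond. The labelled atoms bear about as much charge, whatever its sign, at the transition state as at the reactant end of the path. Of every 100 steps computed alike whose labelled atoms bear about as much charge, signs aside, at the transition state, acetonitrile in the conductor-like model lowers the barrier in 48, leaves it about the same in 35 and raises it in 17: this step is one of the 17 with the higher barrier; in SMD acetonitrile raises this step's barrier.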